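What happens to the atoms in `Fc1cc(F)cc([C:5]([O:7][CH2:4][C:6]#[CH:9])=[CH2:1])c1>>Fc1cc(F)cc([C:5](=[O:7])[CH2:1][CH:9]=[C:6]=[CH2:4])c1`, and what does its barrier come to?

C1-C9 has to be made and O7-C4 has to be broken. The step drawn here, read from left to right, is a propargyl Claisen-type [3,3]-sigmatropic rearrangement to an allene.

Let us take the reactant, `[CH:9]#[C:6][CH2:4][O:7][C:5](=[CH2:1])c1cc(F)cc(F)c1`, arm by arm. It is an ether: O7 links C5 on one side to C4 on the other. C5 carries three groups: O7, the methylene end C1 joined to it by a double bond, and a benzene ring. That ring bears two fluorine atoms, each meta to the carbon attached to C5, and neither fluorine stands on a reacting atom. The other arm is a propargyl group: C4 is a methylene joined by a single bond to C6, and C6 is joined by a triple bond to C9, a terminal carbon with one hydrogen.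

Read along the molecule, C1, C5, O7, C4, C6 and C9 make one open chain of six atoms, with a double bond at one end, a triple bond at the other, and O7-C4 at its centre. The bond that breaks is therefore the middle bond of the chain, and the bond that forms joins its two ends. At the saddle point the six reacting atoms form a ring.

Four further bonds change. C5-O7 rises to a double bond, and so does C4-C6. C1-C5 drops to a single bond, and C6-C9 drops to a double bond.

The product, `[CH2:4]=[C:6]=[CH:9][CH2:1][C:5](=[O:7])c1cc(F)cc(F)c1`, is a ketone with an allene at the end of its chain. O7 is now the carbonyl oxygen on C5, C1 is a methylene between C5 and C9, C9 keeps its one hydrogen, C6 is the allene's centre, and C4 is its methylene end.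

Counted from the reactant at its lowest located minimum; in this class one molecule passes through the saddle point; all at B3LYP-D3(BJ)/def2-SVP, geometries and harmonic frequencies too, as an ideal gas at 298.15 K and 1 atm. From electronic to Gibbs free energy a barrier adds three changes: zero-point energy, thermal enthalpy, and entropy times minus the temperature. This reaction's barrier: 24.2 kcal/mol in electronic energy, 23.7 kcal/mol in free energy; the correction is -0.5 kcal/mol. In the 177 reactions counted for this class the median correction is -0.6 kcal/mol, four in five from -1.4 kcal/mol to +0.5 kcal/mol; here it lies inside that range. A margin of 1.1 kcal/mol around the electronic barrier less 0.6 kcal/mol took in at least four in five of these reactions: keep it for a further reaction. Here: 23.6 kcal/mol with the median correction, 23.7 kcal/mol by the calculation: 0.1 kcal/mol apart, inside the margin.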